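`C/[CH:3]=[N+:8](/C)[O-:6].FC(F)[C:2](C1CC1)=[O:7]`

A methyl group and one hydrogen sit on C3 of the nitrone `C/[CH:3]=[N+:8](/C)[O-:6]`, and a methyl group and O6 sit on its N8; a difluoromethyl group and a cyclopropyl group sit on C2 of the ketone `FC(F)[C:2](C1CC1)=[O:7]`, whose carbonyl oxygen is O7. The right side of the step holds one molecule, `C[C@@H:3]1[N:8](C)[O:6][C@@:2](C(F)F)(C2CC2)[O:7]1`. As drawn, from left to right, this step is a 1,3-dipolar cycloaddition of a nitrone to a carbonyl group. In the nitrone, C3 and N8 are joined by a double bond, N8 carries a formal positive charge and O6 a formal negative charge. In the ketone, C2 and O7 are joined by a double bond. The product is a saturated five-membered ring of two carbons, two oxygens and one nitrogen. Two bonds are new on the product side: C3-O7 forms between the nitrone carbon and the carbonyl oxygen, and O6-C2 forms between the nitrone oxygen and the carbonyl carbon. C3-N8 drops to a single bond, and O7-C2 drops to a single bond. Neither formal charge remains in the product. C2 carries O6 and O7 beside the difluoromethyl and cyclopropyl groups, and C3 carries O7 and N8 beside its methyl group and hydrogen. Both C2 and C3 are drawn as stereocentres. The two levels differ in how the energy is computed, not in the structures: the geometries are those of B3LYP-D3(BJ)/def2-SVP; the comparison is of electronic energies in the gas phase; reaction energies are differences between the separate, relaxed molecules of the two sides. This step's reaction energy reads -11.9 kcal/mol at B3LYP/def2-SVP and -18.5 kcal/mol at B3LYP-D3(BJ)/def2-SVP: a shift of -6.6 kcal/mol. Among the 36 steps counted for this class, the shift has a median of -6.6 kcal/mol, eight of ten from -7.4 kcal/mol to -5.2 kcal/mol; this step is among those counted and lies inside that span. With a further step of this class in hand, its reaction energy at B3LYP/def2-SVP less 6.6 kcal/mol stands for the one at B3LYP-D3(BJ)/def2-SVP, with a margin of 1.4 kcal/mol, that span's farthest reach from its median; the margin is on the shift between the two levels alone, not on how accurate either level is. On this step -11.9 kcal/mol less 6.6 kcal/mol gives -18.5 kcal/mol, which is the value computed at B3LYP-D3(BJ)/def2-SVP to the tenth.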